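The reaction as drawn, `C[C:6]([O:4][CH2:9][C:1](c1ccc(F)cc1)=[CH2:2])=[S:3]>>C[C:6](=[O:4])[S:3][CH2:2][C:1](c1ccc(F)cc1)=[CH2:9]`, has a methyl group on C6 and a para-fluorophenyl group on C1. The step drawn here, read from left to right, is a concerted [3,3] rearrangement of an O-allylic thiono compound to the S-allylic thiolo compound. C6 also carries a double bond to S3 and a single bond to O4, and O4 is joined to the methylene carbon C9. C9 is bonded to C1, which carries a double bond to the methylene end C2. S3-C2 forms and O4-C9 breaks. C6-O4 rises to a double bond and S3-C6 drops to a single bond; C9-C1 rises to a double bond and C1-C2 drops to a single bond. In the product, sulfur links C6 to the methylene carbon C2 through single bonds, and C9 is now the methylene end of the double bond at C1. At the saddle point, the reacting atoms form a ring of six atoms in a chair. Barriers from the reactant at its lowest located minimum, in electronic energy, in the gas phase, on geometries optimised at B3LYP-D3(BJ)/def2-SVP. 31.5 kcal/mol at B3LYP/def2-SVP, 29.5 kcal/mol at B3LYP-D3(BJ)/def2-SVP: this step's barrier moves by -2.0 kcal/mol between the two. Of its class 201 steps are computed alike: for them that move has a median of -2.2 kcal/mol, and eight of ten lie between -3.5 kcal/mol and -1.0 kcal/mol: this step lies inside that span. To estimate the barrier at B3LYP-D3(BJ)/def2-SVP of a next step computed alike, take its barrier at B3LYP/def2-SVP, add the median of the class and keep 1.3 kcal/mol as allowance; eight of ten or more of the counted steps lay inside. 2.0 kcal/mol is this step's miss with nothing added, 0.2 kcal/mol its miss with the median added (31.5 kcal/mol gives 29.3 kcal/mol, against 29.5 kcal/mol at B3LYP-D3(BJ)/def2-SVP); the second is within the allowance. This step is itself among the 201 steps counted.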